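In `C[N+:2](=[CH2:7])[CH-:5]N.C[CH3:6]>>C[N:2]([CH2:7][CH2:6]C)[CH2:5]N`, the bonds to be made are C7-C6 and C5-H6, and the bond to be broken is C6-H6. The steps classed with this one are steps that start from two molecules, taken from a public data set and computed anew; they share one pattern of bonds with it: a carbon-carbon bond forms, a carbon-hydrogen bond forms, a carbon-hydrogen bond breaks and a carbon-nitrogen double bond becomes a single bond. For the class it counts which bonds change and which of them share an atom, nothing else in the molecules; no member has more than 9 non-hydrogen atoms. One reactant, `[CH2:7]=[N+:2](C)[CH-:5]N`, is neutral overall and carries two formal charges, a positive one on N2 and a negative one on C5. N2 bears a methyl group and is joined to C7 by a double bond and to C5 by a single bond. C7 is a methylene end with two hydrogens and no other group. C5 bears one hydrogen and an amino group. The other reactant, `C[CH3:6]`, is ethane: C6 bears H6, two further hydrogens and the other carbon, which is a methyl group. C6 exchanges H6 for C7 as a bonding partner, and H6 ends on C5. In the same step, C7-N2 drops to a single bond. At the saddle point the reacting atoms H6, C5, N2, C7 and C6 form a ring of five atoms. The product, `C[CH2:6][CH2:7][N:2](C)[CH2:5]N`, is an amine with every atom neutral as drawn: the new C7-C6 bond gives N2 a propyl chain beside its methyl group, and the new C5-H6 bond makes C5 a methylene carbon between N2 and the amino group. Measured from the separated molecules, the two barriers share one level, B3LYP-D3(BJ)/def2-SVP, which also gave geometries and harmonic frequencies; each gas counts as ideal, 1 atm, 298.15 K; in this class two molecules meet at the saddle point. To the electronic barrier are added the changes in zero-point energy and thermal enthalpy and the entropy term, which is minus the temperature times the change in entropy. In free energy the barrier of this step reads 42.9 kcal/mol, in electronic energy 33.4 kcal/mol: they differ by the correction, +9.5 kcal/mol. By itself the entropy term is +10.8 kcal/mol: two molecules that moved freely are one unit at the saddle point, and that motion is now vibration. Four in five of 47 counted steps of the class show a correction from +8.0 kcal/mol to +11.7 kcal/mol, median +9.7 kcal/mol; this step's correction lies inside that range. Adding 9.7 kcal/mol to the electronic barrier of each of these steps gave the one in free energy to within 2.0 kcal/mol in at least four cases in five: the margin to keep. On this step the rule predicts 43.1 kcal/mol, the calculation finds 42.9 kcal/mol, 0.2 kcal/mol away, inside the margin.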